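The problem as set: `C[C@@H](O)[CH2:7][CH2:2][CH:1]=O>>CC(O)[CH3:7].O=[C:1]=[CH2:2]` shows a hydroxy aldehyde giving an alcohol and ketene in one step. How high is the barrier, and how long are the five forming and breaking bonds at the transition state?

Bond orders (Wiberg, IAO basis) and IAO charges are ours, at B3LYP-D3(BJ)/def2-SVP on the geometries of the data set of Grambow, Pattanaik and Green, as is any energy named at that level. The saddle point and the energies at B97-D3/def2-mSVP are that set's own: electronic energies with zero-point energy in the gas phase, each side as the set optimised it, the molecules of a side together as one complex. The set checked that the motion of the imaginary mode fits the bonds that change, and it reports no path followed down from the saddle point.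

What has to be known at the start is which bonds change. Reading the drawn structures: C2 carries H2 and is bonded to C7 and to the aldehyde carbon C1, which carries H1. In the products the former H2 sits on C7 and the former H1 sits on C2. So C7-H2 forms, C2-H1 forms, C2-H2 breaks, C1-H1 breaks and C7-C2 breaks.

What would one guess without a calculation? The forecaster reasoned that both hydrogens shift between neighbouring carbons through tight three-centre arrangements. It reasoned that the hydroxyl group would take no part in the fragmentation. The forecaster concluded that the barrier should lie very high. It expected both hydrogens to sit roughly between their two carbons. The forecaster thought that the forming C2-H1 contact should be the tighter one, and that C7-H2 should be somewhat longer.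

How high, then? The calculation gives a barrier of 75.8 kcal/mol above the reactant. On the barrier: the blind forecast of 88.0 kcal/mol for the barrier lies 12.2 kcal/mol over the calculated value. What does the product side cost? The calculation gives a reaction energy of 11.5 kcal/mol. For the way back it gives a reverse barrier above the products' complex that comes to 64.3 kcal/mol.

Where do the hydrogens sit at the saddle point? The calculation puts C7-H2 at 1.15 Å at the transition state and C2-H1 at 1.77 Å. On the new bond to C7: the forecast of 1.50 Å for C7-H2 is 0.35 Å longer than the calculated value. On the new bond to C2: the forecast of 1.40 Å for C2-H1 is 0.37 Å shorter than the calculated value.

How far has each hydrogen transfer come? For H2, C7-H2 has made 81% of its change in bond order, and C2-H2 has made 81% of its change in bond order. For H1, C2-H1 has made 18% of its change in bond order, and C1-H1 has made 23% of its change in bond order. On the two new bonds: C7-H2 is further along than C2-H1 at the transition state.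

What of the carbon skeleton? The calculation finds C7-C2 at 2.58 Å at the transition state, against C7-C2 at 1.53 Å in the reactant. Between C2 and C1 it gives a bond order of 1.52 for C2-C1 at the transition state. Is the structure a saddle point at all? It has a single imaginary frequency of 437i cm-1.

Answer: a barrier of 75.8 kcal/mol above the reactant at B97-D3/def2-mSVP; C7-H2 at 1.15 Å and C2-H1 at 1.77 Å and C2-H2 at 1.63 Å and C1-H1 at 1.18 Å and C7-C2 at 2.58 Å at the transition state.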